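Which bonds have to be made and broken between the labelled atoms in `CO[C:3]1=[CH:4][C@H:7](c2ccccc2)[N:9]=[N:1][CH2:8]1>>CO[C:3](/[CH:4]=[CH:7]\c1ccccc1)=[CH2:8].[N:9]#[N:1]`?

The step drawn here, read from left to right, is a retro-Diels-Alder loss of dinitrogen from a 3,6-dihydropyridazine to a diene. Two bonds break outright: C7-N9 and C8-N1. No pair of atoms that stands apart in the reactant is joined in the products, and the remaining changes fall on bonds already drawn. The reactant is a six-membered ring of C3, C4, C7, N9, N1 and C8, with one double bond between N1 and N9 and another between C3 and C4. C3 carries a methoxy group, C4 one hydrogen, C7 one hydrogen and a phenyl group, and C8 two hydrogens; C7 is the one stereocentre. C4-C3 drops to a single bond. C7-C4 and C3-C8 each rise to a double bond. N1-N9 rises to a triple bond, and this pair of atoms departs as dinitrogen. The other product is an open-chain diene with the carbon chain C8, C3, C4, C7, a methylene end at C8, and the phenyl group cis to C3 across C7-C4.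

The zero of every barrier is the reactant at its lowest located minimum; one level serves throughout, B3LYP-D3(BJ)/def2-SVP, and the energies are electronic; every structure stays as optimised in the gas phase; a solvent model changes the energy alone. This step's barrier stands at 13.5 kcal/mol in a conductor-like polarizable continuum model of acetonitrile and at 14.2 kcal/mol in the SMD (solvation model based on density) continuum model of acetonitrile; that makes a shift of +0.7 kcal/mol. Looking at all 345 counted steps of this class, a median shift of +0.7 kcal/mol is found, and a span of +0.5 kcal/mol to +0.9 kcal/mol for eight of ten; this step is one of the counted; it lies within that span. If a further step of this class is in question, add 0.7 kcal/mol to the value in the conductor-like model of acetonitrile, and the result estimates that step's barrier in the SMD model of acetonitrile; the margin that goes with the estimate is 0.2 kcal/mol (so far does the span reach from its median); the margin speaks of the shift alone and leaves open whether either model is right. For the step at hand, 13.5 kcal/mol plus 0.7 kcal/mol gives 14.2 kcal/mol, the very value computed in the SMD model of acetonitrile, to the tenth; the barrier in the conductor-like model of acetonitrile, left as it is, lies 0.7 kcal/mol from the value computed in the SMD model of acetonitrile.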